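In `CC(C)(C)[CH:6]=[N+:7]=[N-:2].N#CC[C:9]#[CH:5]>>CC(C)(C)[C@@H:6]1[N:7]=[N:2][CH:5]=[C:9]1CC#N`, a tert-butyl group and one hydrogen stand on C6, a cyanomethyl group stands on C9, and C5 is the terminal carbon of the alkyne and carries one hydrogen. As drawn, from left to right, this step is a 1,3-dipolar cycloaddition of a diazo compound to an alkyne.

What is each molecule? On the left, the diazo compound `CC(C)(C)[CH:6]=[N+:7]=[N-:2]` has C6 double-bonded to N7 and N7 double-bonded to N2, with the formal positive charge on N7 and the formal negative charge on N2. Its partner, the alkyne `[CH:5]#[C:9]CC#N`, has a triple bond between C9 and C5, and a methylene links C9 to the cyano group. On the right, the product `CC(C)(C)[C@@H:6]1[N:7]=[N:2][CH:5]=[C:9]1CC#N` is one neutral molecule with a ring of five atoms: C6, N7, N2, C5 and C9.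

Which bonds are new? C6-C9 forms between the diazo carbon and the substituted alkyne carbon. N2-C5 forms between the terminal nitrogen and the terminal alkyne carbon.

Which bonds are gone? No atom leaves its partner. C6-N7 drops to a single bond, and C9-C5, triple on the left, is a double bond in the ring.

What stands at C6 in the product? Its four partners are hydrogen, the tert-butyl group, N7 and C9, and the product is drawn with one defined configuration there.

The comparison is of electronic energies in the gas phase; each reaction energy is taken between the separate, relaxed molecules of the two sides; only the level of the energy changes: the geometries are those of B3LYP-D3(BJ)/def2-SVP. This step's reaction energy is -58.3 kcal/mol at B3LYP-D3(BJ)/def2-SVP and -60.0 kcal/mol at ωB97M-V/def2-TZVP: a shift of -1.7 kcal/mol. Among the 479 steps counted for this class, the median shift is -2.4 kcal/mol and eight of ten fall between -4.2 kcal/mol and -0.6 kcal/mol; this step, one of those counted, lies inside that span. With a further step of this class in hand, the class's rule gives its reaction energy at ωB97M-V/def2-TZVP as the one at B3LYP-D3(BJ)/def2-SVP less 2.4 kcal/mol, with a margin of 1.8 kcal/mol (how far the span above reaches from its median); such a margin covers the move from one level to the other and says nothing of the error left at the second. This step by the rule: -58.3 kcal/mol less 2.4 kcal/mol comes to -60.7 kcal/mol; the value computed at ωB97M-V/def2-TZVP is -60.0 kcal/mol, 0.7 kcal/mol away, inside the margin.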